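Notes on `[N-:1]=[N+:2]=[O:4].C[C:9]#[C:6]c1ccccc1F>>C[c:9]1[n:1][n:2][o:4][c:6]1-c1ccccc1F`.

First thought on seeing the structures: nitrous oxide should be a reluctant partner. Its short nitrogen-nitrogen and nitrogen-oxygen multiple bonds would have to bend and weaken before the new bonds gained much strength. The forecaster reasoned that the alkyne would offer no strongly polarized site to compensate. The aryl group should ease the climb slightly through conjugation. The forecaster concluded that bending and weakening the dipole would set the height of the barrier.

The step drawn here, read from left to right, is a 1,3-dipolar cycloaddition of nitrous oxide to an alkyne.

Partner A is `[N-:1]=[N+:2]=[O:4]`, which bears N1, N2 and O4, and partner B is `C[C:9]#[C:6]c1ccccc1F`, which bears C6 and C9.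

Reading the drawing: O4 has to bond to C6 and N1 to C9, which closes a five-membered ring. That ring runs C9, N1, N2, O4, C6, with the methyl group on C9 and the fluorophenyl ring on C6. In the alkyne, C6 and C9 are the two ends of the triple bond, and in nitrous oxide N2 stands between N1 and O4.

The forecaster expected the two new bonds to be quite unequal. It reasoned, probably mistakenly, that N1 would be the nucleophilic end of the dipole; in nitrous oxide the terminal nitrogen is usually the electrophilic end. On that reasoning, O4 was thought to be the weaker partner, one that would bond only when the ring was nearly closed. A bond from N1 to C9 should leave positive and radical character on C6, and the fluorophenyl ring could delocalize it. The forecaster expected N1-C9 to be the shorter contact at the transition state, with O4-C6 considerably longer. As for the position of the saddle, the forecaster reasoned that an exothermic ring closure behind the climb would keep it neither very early nor very late. It concluded that the transition state would be central.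

Now the calculation. The path runs in one stage, and the saddle point has a single imaginary frequency of 478i cm-1.

The level is M06-2X/def2-TZVP//B3LYP-D3(BJ)/def2-SVP in the gas phase, the energies are given in electronic energy and a barrier is counted from the complex of the two partners, unless something else is named.

Energies next, opening with the split between the partners: the 30.2 kcal/mol of electronic energy to distort partner A, the 11.3 kcal/mol of electronic energy to distort partner B and the electronic interaction energy of -16.7 kcal/mol between them add up to the barrier of 24.8 kcal/mol in electronic energy above the separated molecules at B3LYP-D3(BJ)/def2-SVP in the gas phase. For the frontier orbitals, the gap from the HOMO of partner B to the LUMO of partner A at B3LYP-D3(BJ)/def2-SVP, 5.8 eV, is smaller than the gap from the HOMO of partner A to the LUMO of partner B at B3LYP-D3(BJ)/def2-SVP, 8.3 eV.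

Now the height itself. The step as a whole faces a 37.3 kcal/mol barrier in electronic energy above the complex of the two partners at M06-2X/def2-TZVP//B3LYP-D3(BJ)/def2-SVP in the gas phase. The blind forecast of 28.0 kcal/mol for the barrier in electronic energy above the complex of the two partners at M06-2X/def2-TZVP//B3LYP-D3(BJ)/def2-SVP in the gas phase lies 9.3 kcal/mol under the calculated value. Beyond the saddle point lies a -35.8 kcal/mol reaction energy in electronic energy between the minima at the two ends of the path at M06-2X/def2-TZVP//B3LYP-D3(BJ)/def2-SVP in the gas phase.

Back to the geometry of the saddle point. Taking the nitrogen-carbon contact, the optimised structure has N1-C9 at 1.98 Å at the transition state, on the way to N1-C9 at 1.38 Å at the product end of the path. The blind forecast of 2.10 Å for N1-C9 at the transition state is 0.12 Å longer than the calculated value and counts as a hit. For the oxygen-carbon contact, the optimised structure has O4-C6 at 2.24 Å, on the way to O4-C6 at 1.34 Å at the product end of the path. The blind forecast of 2.50 Å for O4-C6 at the transition state is 0.26 Å longer than the calculated value.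

The last question is how far the electrons have moved. By bond order is meant the Wiberg bond order in the IAO basis, by charge the IAO charge, at B3LYP-D3(BJ)/def2-SVP. Charge comes up here: partner B has given up 0.12 e of charge at the transition state, and partner A has taken up 0.12 e of charge at the transition state. For the forming bonds, the saddle point has an N1-C9 bond order of 0.40 at the transition state and an O4-C6 bond order of 0.23. Inside the partners, it has an O4-N2 bond order of 1.44, an N2-N1 bond order of 2.09 and a C6-C9 bond order of 2.36. Looking at the imaginary mode, of the stretching of the two forming bonds in the imaginary mode, N1-C9 makes up 70%. Measured by bond order, N1-C9 has covered 32% of the way to its product bond order at the transition state, and O4-C6 has covered 20% of the way to its product bond order. On average the two forming bonds stand at 26% of their change in bond order. The blind forecast that the transition state would be central does not hold: this is an early transition state.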